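Which carbon of the alkyne ends up on which nitrogen of the azide when these two molecules meet?

Let us start with the molecules as drawn, and with what sits on the atoms that will react. The azide is `CC[N:2]=[N+:8]=[N-:3]`. Its three nitrogens stand in a row. N2 carries the ethyl group, N8 in the middle bears the positive formal charge, and N3 at the far end bears the negative one and has no group on it. The alkyne is `O=[N+]([O-])c1cccc([C:1]#[CH:4])c1`. C1 and C4 are joined by the triple bond. C1 carries the aromatic ring, with its nitro group in the meta position, and C4 is the terminal carbon with a hydrogen on it.

Now look at the fork. Each end of the azide has to find one carbon of the alkyne, and there are two ways of pairing them. The names of the paths tell you the pairing. On the substituted carbon at substituted nitrogen path, drawn as `CC[N:2]=[N+:8]=[N-:3].O=[N+]([O-])c1cccc([C:1]#[CH:4])c1>>CC[n:2]1[n:8][n:3][cH:4][c:1]1-c1cccc([N+](=O)[O-])c1`, N2-C1 forms and N3-C4 forms. The product is `CCn1nncc1-c1cccc([N+](=O)[O-])c1`, with the ethyl group and the nitrophenyl ring on neighbouring ring atoms. On the substituted carbon at terminal nitrogen path, drawn as `CC[N:2]=[N+:8]=[N-:3].O=[N+]([O-])c1cccc([C:1]#[CH:4])c1>>CC[n:2]1[n:8][n:3][c:1](-c2cccc([N+](=O)[O-])c2)[cH:4]1`, N2-C4 forms and N3-C1 forms. The product is `CC[n:2]1[cH:4][c:1](-c2cccc([N+](=O)[O-])c2)[n:3][n:8]1`, and there C4 lies between the atoms that carry the two groups. Either product holds a five-membered ring of three nitrogens and two carbons, and two bonds form on each path.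

What might one expect from the drawings alone? The forecaster reasoned that the ethyl group and the nitrophenyl ring would get in each other's way on the substituted carbon at substituted nitrogen path. It reasoned that the other path would keep the ring beside the bare N3 and the unsubstituted C4 beside the ethyl group. The forecaster judged that the orbital match would be the more favourable one when N3 meets C1. The forecaster expected that the substituted carbon at terminal nitrogen path would have the lower barrier. The forecaster guessed a figure for the gap between the two paths as well.

Here the level is ωB97M-V/def2-TZVP//B3LYP-D3(BJ)/def2-SVP in the gas phase, energies are told in electronic energy and a barrier is measured from the separated molecules, save where something else is named. The blind forecast that the substituted carbon at terminal nitrogen path would have the lower barrier does not hold: the barrier in electronic energy above the separated molecules at ωB97M-V/def2-TZVP//B3LYP-D3(BJ)/def2-SVP in the gas phase on the substituted carbon at substituted nitrogen path, 17.8 kcal/mol, is lower than that on the substituted carbon at terminal nitrogen path, 19.0 kcal/mol. As to the size of the gap, the blind forecast of 1.5 kcal/mol for the gap by which the substituted carbon at terminal nitrogen path would lie below the other, both barriers taken in electronic energy above the separated molecules at ωB97M-V/def2-TZVP//B3LYP-D3(BJ)/def2-SVP in the gas phase, came out 2.7 kcal/mol too large.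

Now let us follow each path to its transition state, where the reacting atoms form a ring of five atoms. By bond order is meant the Wiberg bond order in the IAO basis, by charge the IAO charge, at B3LYP-D3(BJ)/def2-SVP. Take the two new bonds of one path in turn: N2-C1 stands at 20% of its change in bond order at the transition state of the substituted carbon at substituted nitrogen path, and N3-C4 stands at 24% of its change in bond order. N3-C4 and N2-C1 are about equally far along at the transition state of the substituted carbon at substituted nitrogen path. Turning to the rival pairing, N2-C4 stands at 24% of its change in bond order at the transition state of the substituted carbon at terminal nitrogen path, and N3-C1 stands at 19% of its change in bond order. N2-C4 and N3-C1 are about equally far along at the transition state of the substituted carbon at terminal nitrogen path. The transition state is early in both paths.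

Your question can now be answered from the barriers: the substituted carbon at substituted nitrogen path is favoured over the substituted carbon at terminal nitrogen path, of the paths computed. The barrier in electronic energy above the separated molecules at ωB97M-V/def2-TZVP//B3LYP-D3(BJ)/def2-SVP in the gas phase of the substituted carbon at terminal nitrogen path lies 1.2 kcal/mol above that of the substituted carbon at substituted nitrogen path.

Next, the charges at the two transition states. Begin with the terminal nitrogen: the charge on N3 at the transition state of the substituted carbon at substituted nitrogen path, -0.15 e, and that at the transition state of the substituted carbon at terminal nitrogen path, -0.16 e, are about the same. Then come the alkyne carbons, which carry -0.03 e on C1 at the transition state of the substituted carbon at substituted nitrogen path and -0.20 e on C4. On the rival path the same two carbons carry -0.06 e on C1 at the transition state of the substituted carbon at terminal nitrogen path and -0.18 e on C4.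

The two products can be set side by side as well: the reaction energy in electronic energy between the separate, relaxed molecules of the two sides at ωB97M-V/def2-TZVP//B3LYP-D3(BJ)/def2-SVP in the gas phase on the substituted carbon at substituted nitrogen path, -74.6 kcal/mol, is higher than that on the substituted carbon at terminal nitrogen path, -77.6 kcal/mol.

One last look at the barriers, this time from the method that supplied the geometries. The barrier in electronic energy above the separated molecules at B3LYP-D3(BJ)/def2-SVP in the gas phase on the substituted carbon at substituted nitrogen path, 12.3 kcal/mol, is lower than that on the substituted carbon at terminal nitrogen path, 13.6 kcal/mol.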